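Start at the reactant end of the path, before any bond has started to change. The step as drawn: `CC(C)[C:2]1=[CH:8][CH:5]=[CH:9][C@@H:4]1[SiH3:1]>>CC(C)[C@@:2]1([SiH3:1])[CH:8]=[CH:5][CH:9]=[CH:4]1`. The step drawn here, read from left to right, is a [1,5]-sigmatropic shift of a silyl group around a cyclopentadiene ring.

Note to self, get the atoms straight. The reactant is a five-membered carbon ring with two ring double bonds and one saturated ring carbon. That saturated carbon is C4, and it carries one hydrogen and the silyl group. The silicon is Si1, and it has three hydrogens on both sides of the arrow. Going round the ring from C4, the atoms are C9, C5, C8 and C2, and C2 closes back onto C4. C2 and C4 are ring neighbours, joined by a single bond on both sides of the arrow. C9, C5 and C8 each carry one hydrogen and no other group. C2 carries the isopropyl group and no hydrogen. So the isopropyl group sits directly on the carbon that receives the silicon, and right next to the carbon that gives it up.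

In the reactant the double bonds are C2-C8 and C5-C9, and the single bonds beside them are C8-C5 and C4-C9.

Now what has to change. Si1-C2 forms. Si1-C4 breaks. Those are the only two bonds made or lost, and both are bonds to silicon. The rest is a reshuffle of order around the ring: C4-C9 rises to a double bond, C8-C5 rises to a double bond, C2-C8 drops to a single bond, and C5-C9 drops to a single bond. The ring stays intact, with the same five carbons on both sides of the arrow.

Then the product end. C2 is now the saturated ring carbon, and it carries the silyl group and the isopropyl group side by side, with no hydrogen. C4 keeps its hydrogen and is now a double-bonded ring carbon with no other group on it. C9, C5 and C8 keep their hydrogens. The isopropyl group stays on C2 throughout the drawn change, and its own atoms are untouched. Those six bonds, one forming, one breaking and four changing order, are the whole of the change from reactant to product.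

A bond's progress is the share made of its change in Wiberg bond order from end to end of the path; the energies, electronic, in the gas phase, at B3LYP-D3(BJ)/def2-SVP, count from the minimum at the reactant end of the path. 14.7 kcal/mol is the barrier, +3.7 kcal/mol the reaction energy. At the saddle point Si1-C2 measures 2.15 Å (bond order 0.43) and Si1-C4 measures 2.16 Å (bond order 0.43). There the two forming and breaking bonds have come 52% of their way on the mean; in its class, 152 steps computed alike, the median is 51% and eight of ten lie between 49% and 54%: this step lies inside that span. Of these steps the half with a reaction energy of +1.4 kcal/mol or under has its saddle points at a median of 50%, the other half at 52%: in this class the bonds have come less far at the saddle points of the steps with the lower reaction energies; this step is of the half with the higher reaction energies. Its class beside two others computed alike, in the order of their median reaction energies; each gives that median and the median of how far the bonds have come at the saddle points: 3,848 steps of the kind a Diels-Alder reaction: -34.9 kcal/mol, 35%; 2,117 steps of the kind a Claisen-type [3,3]-sigmatropic rearrangement of an allyl vinyl or allyl aryl ether, sulfide or amine: -16.3 kcal/mol, 44%; this step's own class, 152 steps: +1.4 kcal/mol, 51%. On a next step of this step's class allow for 3 points to either side of the class's median: eight of ten or more of its steps lie within that; less far the lower that next step's reaction energy.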